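`O[CH:4]=[O:2].[H]/[N:9]=[C:3](\C)N`

Which bonds at N9, C4, C3 and O2 have to be made, and which have to lose order? Read them off the reaction: `O[CH:4]=[O:2].[H]/[N:9]=[C:3](\C)N>>C[C@@:3]1(N)[O:2][C@@H:4](O)[NH:9]1`. The steps classed with this one are steps that start from two molecules, taken from a public data set and computed anew; they share one pattern of bonds with it: a carbon-nitrogen bond forms, a carbon-oxygen bond forms, a carbon-nitrogen double bond becomes a single bond and a carbon-oxygen double bond becomes a single bond. For the class it counts which bonds change and which of them share an atom, nothing else in the molecules; no member has more than 9 non-hydrogen atoms.

What are the two molecules? On one side stands formic acid, `[O:2]=[CH:4]O`: C4 is its carbon, bearing one hydrogen, a hydroxy group and the doubly bonded oxygen O2. Its partner is acetamidine, `[H]/[N:9]=[C:3](\C)N`: C3 is its central carbon, bearing a methyl group, an amino group and the doubly bonded nitrogen N9, and N9 carries one hydrogen. Which atoms pair up? The nitrogen N9 of the amidine attaches to the carbon C4 of the acid: N9-C4 forms. The oxygen O2 of the acid attaches to the carbon C3 of the amidine: C3-O2 forms. In the same step C4-O2 drops to a single bond and C3-N9 drops to a single bond. And at the saddle point? There the reacting atoms form a ring of four atoms. What is new in the product, `C[C@:3]1(N)[NH:9][C@H:4](O)[O:2]1`? A closed ring runs from C3 through O2, C4 and N9 back to C3, and C3 and C4 are each now a stereocentre bearing four different groups.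

Both barriers count from the separated molecules, at B3LYP-D3(BJ)/def2-SVP, with geometries and harmonic frequencies of that level, as ideal gases at 298.15 K and 1 atm each; in this class two molecules meet at the saddle point. Three terms lead from the electronic barrier to the free energy of activation: zero-point energy, thermal enthalpy, and minus the temperature times the entropy, each as a change. +13.9 kcal/mol: that is the correction of this step, whose barrier is 34.0 kcal/mol in electronic energy and 47.9 kcal/mol in free energy. +13.4 kcal/mol is the entropy term by itself: where two molecules moved and turned freely, one unit does so at the saddle point, and the rest has become vibration. Over 46 counted steps of the class: a median correction of +14.1 kcal/mol, +12.8 kcal/mol to +15.1 kcal/mol for four in five; this step's correction lies inside that range. To estimate a further step of this class, add 14.1 kcal/mol to its electronic barrier and expect to be within 1.3 kcal/mol, as for at least four in five counted steps. For this step the sum is 48.1 kcal/mol, the computed barrier 47.9 kcal/mol: a gap of 0.2 kcal/mol, inside the margin.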